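The groups at the reacting atoms can be read from the drawing: `C[CH:5](C)[C:7]1([Se@@:4](C)=[O:3])CCCC1>>C[C:5](C)=[C:7]1CCCC1.C[Se:4][OH:3]`. The step drawn here, read from left to right, is a selenoxide syn elimination.

What sits on each reacting carbon? C7 is a member of a five-membered carbon ring. It bears Se4 and C5 beyond its two ring neighbours, and it carries no hydrogen. C5 bears two methyl groups and H5, the one hydrogen on that carbon.

What sits on selenium? Se4 bears a methyl group and a doubly bonded O3, and it is drawn with a defined configuration. The chain O3, Se4, C7, C5, H5 links the oxygen to that hydrogen within the one molecule.

Which bonds change? H5 passes from C5 to O3: H5-C5 breaks and H5-O3 forms. C7-Se4 breaks in the same step. C5-C7 rises to a double bond, and Se4-O3 drops to a single bond.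

What comes out? One product is the alkene `C[C:5](C)=[C:7]1CCCC1`; the other is `C[Se:4][OH:3]`, in which O3 stands between Se4 and H5.

Nothing was optimised in a solvent model: the gas-phase geometries are kept, and the energy in such a model is computed on them as they are; every barrier here is an electronic energy at B3LYP-D3(BJ)/def2-SVP; as its zero a barrier has the reactant at its lowest located minimum.

From a conductor-like polarizable continuum model of acetonitrile to the SMD (solvation model based on density) continuum model of acetonitrile this step's barrier goes from 19.4 kcal/mol to 19.2 kcal/mol, a shift of -0.2 kcal/mol with the change of model.

Among the steps counted for the class, 148 in all, the median of the shifts is -0.4 kcal/mol, and -0.7 kcal/mol to -0.1 kcal/mol is the span of eight in ten; this step belongs to those counted and lies within that span.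

As for a further step of this class, to get the barrier in the SMD model of acetonitrile, take 0.4 kcal/mol off the one in the conductor-like model of acetonitrile, the margin being 0.3 kcal/mol, the farthest that the span runs from its median; what the margin covers is the shift's spread among the counted steps, not a model's error; with 0.3 kcal/mol of margin on 0.4 kcal/mol, eight cases of ten share the sign of the shift, while its size runs from -0.7 kcal/mol to -0.1 kcal/mol: which way is settled, how far is not.

On the present step 19.4 kcal/mol less 0.4 kcal/mol comes out at 19.0 kcal/mol; the calculation in the SMD model of acetonitrile gives 19.2 kcal/mol, so that 0.2 kcal/mol lies between the two, inside the margin; with nothing taken off the gap would be the same, 0.2 kcal/mol. On the same geometries the more reliable ωB97M-V/def2-TZVP puts this step's gas-phase barrier 8.6 kcal/mol higher than B3LYP-D3(BJ)/def2-SVP does.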